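Which bonds change in the step `CC[C:1](C)=[N+:5]=[N-:4].C1[CH:9]=[CH:2]1>>CC[C@:1]1(C)[N:5]=[N:4][C@@H:2]2C[C@H:9]12`, and what correction separates its two reaction energies?

The ring in which the bonds change holds five atoms, C1, N5, N4, C2 and C9, and it stands closed in the product `CC[C@:1]1(C)[N:5]=[N:4][C@@H:2]2C[C@@H:9]21`. As drawn, from left to right, this step is a 1,3-dipolar cycloaddition of a diazo compound to an alkene. The left side has two molecules. One is the diazo compound `CC[C:1](C)=[N+:5]=[N-:4]`: its C1 carries a methyl and an ethyl group and is double-bonded to N5, N4 ends the chain, N5 bears the positive formal charge and N4 the negative one. The other is cyclopropene `[CH:2]1=[CH:9]C1`, a three-membered carbon ring whose double bond is C9-C2. The right side has one bicyclic molecule. C1-C9 forms, and N4-C2 forms. C1-N5 drops to a single bond, and C9-C2 drops to a single bond. The formal charges on N5 and N4 are gone on the product side. C2 and C9 each carry one hydrogen, and the product's three-membered ring shares C9-C2 with the five-membered ring. The product is drawn with a defined configuration at C1, C2 and C9.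

For both reaction energies the reactant side's energy is taken off the product side's: a difference between the separate, relaxed molecules of the two sides; throughout this class two molecules become one; energies, geometries and harmonic frequencies alike come from B3LYP-D3(BJ)/def2-SVP, gas phase. A correction of +5.7 kcal/mol leads from this step's reaction energy of -62.1 kcal/mol in electronic energy to -56.4 kcal/mol with zero-point energy. Joining two molecules into one turns part of their free motion into vibrations; each vibration holds zero-point energy even at absolute zero, and the product side carries more of that energy. Taking every class together, over 22,029 computed steps in which two molecules become one, none larger than 28 non-hydrogen atoms, the median of the corrections is +4.5 kcal/mol and four in five fall between +3.4 kcal/mol and +5.6 kcal/mol; without a class to go by, the estimate is the electronic reaction energy plus 4.5 kcal/mol, give or take 1.1 kcal/mol. That count is mostly of cycloadditions, though, and a whole class of any kind can lie outside its margin. Within the class, over 719 counted steps, the correction has its median at +4.9 kcal/mol; +4.1 kcal/mol to +5.6 kcal/mol holds four of five; this step lies over that range. To estimate the reaction energy with zero-point energy of a further step of this class, add 4.9 kcal/mol to its electronic reaction energy and allow 0.8 kcal/mol (how far that range reaches from its median); what the margin covers is the correction's spread, not the error of a reaction energy. This step by the coarser rule: -57.6 kcal/mol, against -56.4 kcal/mol from the calculation, a gap of 1.2 kcal/mol, outside that rule's margin of 1.1 kcal/mol. By the class's median, -62.1 kcal/mol plus 4.9 kcal/mol, the estimate for this step is -57.2 kcal/mol: a gap of 0.8 kcal/mol to the computed -56.4 kcal/mol, inside the class's margin of 0.8 kcal/mol; on this step the class's rule is the closer of the two; a step beyond the end of the class's range that lies nearer the median can still lie inside the class's margin, which is that range's longer side.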